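What barrier and what transition state belong to the step `CC[S@:3]([CH2:9][CH3:2])=[N:4]S(=O)(=O)C(F)(F)F>>[CH2:2]=[CH2:9].CC[S:3][NH:4]S(=O)(=O)C(F)(F)F`?

The forecaster thought of N4 as an internal base that would take H2 from C2. As drawn, from left to right, this step is a syn elimination of a sulfilimine over five centres, the nitrogen taking the beta hydrogen, giving an alkene and a sulfenamide. In the reactant S3 carries two ethyl groups and a double bond to N4, and N4 carries the trifluoromethylsulfonyl group. One ethyl group supplies C9, joined to S3, and C2, which bears H2. As drawn, H2-N4 forms, H2-C2 breaks, C9-S3 breaks, S3-N4 drops to a single bond and C2-C9 rises to a double bond.

The forecaster reasoned that the trifluoromethylsulfonyl group would pull electron density away from N4. That should make N4 a weaker internal base and should push the barrier upward. It argued that the sulfur-carbon bond to a primary carbon would be not especially strong. It expected the same group to stabilize the leaving sulfenamide, and it reasoned that this would partly compensate. The forecaster concluded from this balance what the barrier should be. For the geometry the forecaster pictured C9-S3 stretched well beyond a normal single bond. It expected H2 to sit about midway in its transfer, and that should fix the length of H2-N4. Bond breaking and bond forming should run synchronously enough to put the transition state near the middle of the path.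

Now to the structures along the path. The calculation finds that the path runs in one stage. Start with the hydrogen. H2 sits on C2 with an H2-C2 distance of 1.10 Å at the reactant end of the path, and the transition state has an H2-C2 distance of 1.29 Å at the transition state. On the nitrogen side the same structure shows an H2-N4 distance of 1.41 Å. The forecast of 1.35 Å for H2-N4 turned out 0.06 Å too short, which counts as a hit. The path then closes on an H2-N4 distance of 1.03 Å at the product end of the path. The carbon-sulfur bond starts from a C9-S3 distance of 1.83 Å at the reactant end of the path and reaches a C9-S3 distance of 2.45 Å at the transition state. The forecast of 2.30 Å for C9-S3 turned out 0.15 Å too short, which counts as a hit. The optimised structure has an angle H2-C2-C9-S3 of 1° at the transition state.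

Next come the electrons. Charges are IAO charges and bond orders are Wiberg bond orders in the IAO basis, at B3LYP-D3(BJ)/def2-SVP. S3 carries a charge of 0.87 e on S3 at the reactant end of the path and then a charge of 0.49 e on S3 at the transition state. C9 carries a charge of -0.33 e on C9 at the reactant end of the path and then a charge of -0.21 e on C9 at the transition state. The two bonds to the migrating hydrogen appear as H2-C2 with a bond order of 0.52 and H2-N4 with a bond order of 0.36. Along the path H2-C2 and H2-N4 change together. The carbon-carbon bond of the departing alkene stands as C2-C9 with a bond order of 1.39 at the transition state. The bond order of C9-S3 at the transition state, 0.42, is smaller than that of H2-C2, 0.52. How far has each bond come? H2-N4 stands at 42% of its change in bond order at the transition state, and H2-C2 stands at 46% of its change in bond order. C9-S3 stands at 55% of its change in bond order. The three forming and breaking bonds have made 48% of their change in bond order on average, and the blind forecast that the transition state would be central holds: this is a central transition state.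

That leaves the energies. Energies are given in electronic energy with zero-point energy at ωB97M-V/def2-TZVP//B3LYP-D3(BJ)/def2-SVP in the gas phase and a barrier is counted from the reactant at its lowest located minimum, unless something else is named. For the overall step the calculation gives a reaction energy of 8.1 kcal/mol at ωB97M-V/def2-TZVP//B3LYP-D3(BJ)/def2-SVP in the gas phase, in electronic energy with zero-point energy, between the separate, relaxed molecules of the two sides. The climb comes out as a 32.7 kcal/mol barrier at ωB97M-V/def2-TZVP//B3LYP-D3(BJ)/def2-SVP in the gas phase, in electronic energy with zero-point energy, above the reactant at its lowest located minimum. The blind forecast of 30.0 kcal/mol for the barrier in electronic energy with zero-point energy above the reactant at its lowest located minimum at ωB97M-V/def2-TZVP//B3LYP-D3(BJ)/def2-SVP in the gas phase turned out 2.7 kcal/mol too low.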